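Notes for later, starting at the reactant end, with every bond as drawn: `C[C:1](=O)[O:7]/[CH:3]=[CH:2]\[C:5](c1ccccc1)=[O:6]>>C[C:1](=O)[O:6]/[C:5](c1ccccc1)=[CH:2]\[CH:3]=[O:7]`. On the left, C1, the acetyl carbon, is bonded to O7. O7 is bonded to C3, C3 is double-bonded to C2, and C2 is joined to C5, which carries the phenyl ring and the ketone oxygen O6. On the right the same chain of O7, C3, C2, C5 and O6 is still there, but C1 is now bonded to O6, and C3 carries O7 as an aldehyde. The phenyl ring stays on C5 throughout, and the methyl stays on C1.

As drawn, from left to right, this step is a 1,5-shift of an acyl group between the two oxygens of an enol ester of a 1,3-dicarbonyl compound.

Reading one side against the other, O6-C1 forms and O7-C1 breaks. C5-C2 rises to a double bond and C3-O7 rises to a double bond. O6-C5 drops to a single bond and C2-C3 drops to a single bond. That makes one bond forming, one breaking, and four changing order. The double bonds of the left side sit at C2-C3 and O6-C5; those of the right side sit at C5-C2 and C3-O7. Both the forming and the breaking bond end on C1, so that atom is the one to keep an eye on.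

Open questions for myself. How high is the barrier between the two ends? Where along the path does the transition state lie? Do O6-C1 and O7-C1 change together, or one after the other? And how do the two ends compare in energy?

Now along the path, with the conventions noted once. Barriers are counted from the minimum at the reactant end of the path; unless something else is named they are given in electronic energy, in the gas phase, at B3LYP-D3(BJ)/def2-SVP. The charges are IAO charges and the bond orders are of Wiberg's kind, in the IAO basis.

Look at C1 and its distances to the two oxygens O6 and O7. At 50% of the stretch of the path in which the bonds change the electronic energy at B3LYP-D3(BJ)/def2-SVP in the gas phase is 11.9 kcal/mol above the minimum at the reactant end of the path, with O6-C1 at 1.79 Å (bond order 0.41), O7-C1 at 1.72 Å (0.51).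

Next, the top of the path: where is it? The transition state comes at 54% of the stretch of the path in which the bonds change, and judged by how far the bond changes have come, the transition state is central. The climb to it comes out as a barrier of 12.0 kcal/mol in electronic energy above the minimum at the reactant end of the path at B3LYP-D3(BJ)/def2-SVP in the gas phase. Beside that stands a barrier of 14.4 kcal/mol in electronic energy above the minimum at the reactant end of the path at ωB97M-V/def2-TZVP//B3LYP-D3(BJ)/def2-SVP in the gas phase.

Back to the two bonds on C1: together, or one after the other? O7-C1 reaches half of its change at 52% of the stretch of the path in which the bonds change, and O6-C1 reaches half of its change at 55% of that stretch.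

And the profile as a whole, how many stages does it have? The path runs in one stage.

Past the top, the same three atoms are the ones to look at again, C1 with O6 on one side and O7 on the other. At 97% of the stretch of the path in which the bonds change the electronic energy at B3LYP-D3(BJ)/def2-SVP in the gas phase is 2.2 kcal/mol above the minimum at the reactant end of the path, with O6-C1 at 1.42 Å (bond order 0.89), O7-C1 at 2.38 Å (0.06).

The point at 97% of that stretch is not the path's end: its energy stands 2.3 kcal/mol above the minimum at the product end of the path. The step as drawn carries a -0.1 kcal/mol reaction energy in electronic energy between the minima at the two ends of the path at B3LYP-D3(BJ)/def2-SVP in the gas phase.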